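Notes to self, read the drawing before anything else: `O=[N+]([O-])c1ccc([N+:5]#[C-:7])cc1.C[c:6]1[n:2][n:11][c:8](C)[n:9][n:3]1>>C[C@:6]12/[C:7](=[N:5]\c3ccc([N+](=O)[O-])cc3)[C@:8](C)([N:11]=[N:2]1)[N:9]=[N:3]2`. C6 and C8 each carry a methyl group and sit across the six-membered ring from each other, with N2, N11, N9 and N3 in the other ring positions. C7 is the terminal carbon of the isocyanide and is bonded only to N5, and N5 carries the aryl ring with a nitro group para to it.

As drawn, from left to right, this step is a [4+1] cycloaddition of an isocyanide to a 1,2,4,5-tetrazine.

Two bonds form, C7-C6 and C7-C8. N3-N9 and N11-N2 rise to double bonds, N5-C7 drops from a triple to a double bond, and the carbon-nitrogen bonds of the tetrazine ring end as single bonds. In the product C6 and C8 are linked three ways: through C7, through N2 and N11, and through N3 and N9.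

From the structures one would expect the isocyanide carbon to act like a carbene toward the ring. The forecaster reasoned that the electron-poor ring should be a good partner for a nucleophilic one-atom component. It reasoned that the nitro group would weaken C7 as a nucleophile and that the methyl groups would hinder approach. Bending the ring toward the cage should add to the cost of the saddle point. Two new carbon-carbon bonds should release a lot of energy, but the forecaster thought the cage and the lost ring would take back part of that gain. The forecaster concluded that the step should still run downhill.

Now the climb. For the bookkeeping, the level is ωB97M-V/def2-TZVP//B3LYP-D3(BJ)/def2-SVP in the gas phase and the energies are given in electronic energy, unless something else is named; a barrier is counted from the separated molecules. The calculation gives a barrier of 18.2 kcal/mol in electronic energy above the separated molecules at ωB97M-V/def2-TZVP//B3LYP-D3(BJ)/def2-SVP in the gas phase.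

The blind forecast of 27.0 kcal/mol for the barrier in electronic energy above the separated molecules at ωB97M-V/def2-TZVP//B3LYP-D3(BJ)/def2-SVP in the gas phase lies 8.8 kcal/mol over the calculated value.

Next, the kinds of energy. Zero-point energy is the vibrational energy a molecule keeps even at absolute zero. Counting that term, the saddle point stands at a barrier of 19.0 kcal/mol in electronic energy with zero-point energy above the separated molecules at ωB97M-V/def2-TZVP//B3LYP-D3(BJ)/def2-SVP in the gas phase. Enthalpy comes next, with a barrier of 18.6 kcal/mol in enthalpy above the separated molecules at ωB97M-V/def2-TZVP//B3LYP-D3(BJ)/def2-SVP in the gas phase. Free energy brings a barrier of 31.4 kcal/mol in free energy (harmonic, 1 atm) above the separated molecules at ωB97M-V/def2-TZVP//B3LYP-D3(BJ)/def2-SVP in the gas phase. The Grimme treatment of the low modes brings a barrier of 32.8 kcal/mol in free energy (low modes after Grimme, 1 atm) above the separated molecules at ωB97M-V/def2-TZVP//B3LYP-D3(BJ)/def2-SVP in the gas phase. A change of standard state gives a barrier of 29.5 kcal/mol in free energy (harmonic, 1 M) above the separated molecules at ωB97M-V/def2-TZVP//B3LYP-D3(BJ)/def2-SVP in the gas phase. The Grimme counterpart is a barrier of 30.9 kcal/mol in free energy (low modes after Grimme, 1 M) above the separated molecules at ωB97M-V/def2-TZVP//B3LYP-D3(BJ)/def2-SVP in the gas phase.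

All of those count from the separated molecules. The other zero is the complex of the two partners. From there the saddle point stands at a barrier of 23.8 kcal/mol in electronic energy above the complex of the two partners at ωB97M-V/def2-TZVP//B3LYP-D3(BJ)/def2-SVP in the gas phase. The same zero in free energy yields a barrier of 25.4 kcal/mol in free energy (low modes after Grimme, 1 M) above the complex of the two partners at ωB97M-V/def2-TZVP//B3LYP-D3(BJ)/def2-SVP in the gas phase.

Now the gap between the two zeros. Counted from the complex of the two partners the barrier in electronic energy at B3LYP-D3(BJ)/def2-SVP in the gas phase is 8.3 kcal/mol higher than counted from the separated molecules. The depth of the complex is no sharp number here: in a double-zeta basis close partners borrow each other's basis functions, and that lowers both the complex and the transition state by a few kcal/mol against the separated molecules.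

Now where the step leads. The two sides show a reaction energy in electronic energy between the separate, relaxed molecules of the two sides at ωB97M-V/def2-TZVP//B3LYP-D3(BJ)/def2-SVP in the gas phase that comes to -10.6 kcal/mol. The path has a reaction energy in electronic energy between the minima at the two ends of the path at ωB97M-V/def2-TZVP//B3LYP-D3(BJ)/def2-SVP in the gas phase that comes to -4.9 kcal/mol. The geometry level has a reaction energy in electronic energy between the minima at the two ends of the path at B3LYP-D3(BJ)/def2-SVP in the gas phase that comes to -0.7 kcal/mol. On the energy of the whole step, the blind forecast of -14.0 kcal/mol for the reaction energy in electronic energy between the separate, relaxed molecules of the two sides at ωB97M-V/def2-TZVP//B3LYP-D3(BJ)/def2-SVP in the gas phase lies 3.4 kcal/mol under the calculated value.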